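Question: what barrier and what reaction energy does each level of theory assign to the step `N#CC[C:5]#[N+:2][S-:6].C[C:1](C)=[CH:4]c1ncco1>>C[C:1]1(C)[C:5](CC#N)=[N:2][S:6][C@@H:4]1c1ncco1`, when all the levels share the structures of one optimisation?

C5-C1 and S6-C4 are the two bonds to be made. Nothing is broken outright: C5-N2 drops to a double bond and C1-C4 drops to a single bond. In `N#CC[C:5]#[N+:2][S-:6]`, C5 is bonded to N2 and N2 to S6, with the formal positive charge on N2 and the formal negative charge on S6; C5 also carries the cyanomethyl group. In `C[C:1](C)=[CH:4]c1ncco1`, C1 bears two methyl groups, and C4 bears one hydrogen and the oxazole ring. The new bonds join the two molecules at both ends, so a ring closes. The product `C[C:1]1(C)[C:5](CC#N)=[N:2][S:6][C@@H:4]1c1ncco1` holds a five-membered ring of C1, C5, N2, S6 and C4. The step drawn here, read from left to right, is a 1,3-dipolar cycloaddition of a nitrile sulfide to an alkene.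

The saddle point and the minima on both sides were optimised at B3LYP-D3(BJ)/def2-SVP, and every other level is a single point on those structures. Two questions stay open. How high is the barrier at each level? How far does each number lie from the one at the level of the optimisation?

Unless something else is named, an energy here is an electronic energy at B3LYP-D3(BJ)/def2-SVP in the gas phase, and a barrier is counted from the separated molecules. The starting point is a barrier in electronic energy above the separated molecules at B3LYP-D3(BJ)/def2-SVP in the gas phase that comes to 3.4 kcal/mol. The single point that changes the basis set alone gives a barrier in electronic energy above the separated molecules at B3LYP-D3(BJ)/6-31G(d)//B3LYP-D3(BJ)/def2-SVP in the gas phase that comes to 3.6 kcal/mol. The next keeps that basis set under another functional and arrives at a barrier in electronic energy above the separated molecules at M06-2X/6-31G(d)//B3LYP-D3(BJ)/def2-SVP in the gas phase that comes to 8.6 kcal/mol. The remaining two single points share a basis set of their own. One of them yields a barrier in electronic energy above the separated molecules at ωB97X-D/def2-TZVP//B3LYP-D3(BJ)/def2-SVP in the gas phase that comes to 10.8 kcal/mol. The other yields a barrier in electronic energy above the separated molecules at ωB97M-V/def2-TZVP//B3LYP-D3(BJ)/def2-SVP in the gas phase that comes to 9.1 kcal/mol.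

Now the whole step, from the separated reactants to the product. The optimisation itself has a reaction energy in electronic energy between the separate, relaxed molecules of the two sides at B3LYP-D3(BJ)/def2-SVP in the gas phase that comes to -43.9 kcal/mol. The change of basis set gives a reaction energy in electronic energy between the separate, relaxed molecules of the two sides at B3LYP-D3(BJ)/6-31G(d)//B3LYP-D3(BJ)/def2-SVP in the gas phase that comes to -44.7 kcal/mol. The change of functional on that basis set gives a reaction energy in electronic energy between the separate, relaxed molecules of the two sides at M06-2X/6-31G(d)//B3LYP-D3(BJ)/def2-SVP in the gas phase that comes to -50.8 kcal/mol. The remaining pair brings a reaction energy in electronic energy between the separate, relaxed molecules of the two sides at ωB97X-D/def2-TZVP//B3LYP-D3(BJ)/def2-SVP in the gas phase that comes to -49.1 kcal/mol. Its second member brings a reaction energy in electronic energy between the separate, relaxed molecules of the two sides at ωB97M-V/def2-TZVP//B3LYP-D3(BJ)/def2-SVP in the gas phase that comes to -54.2 kcal/mol.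

That leaves the second question, taken in the same order. For the change of basis set alone, set against B3LYP-D3(BJ)/def2-SVP, B3LYP-D3(BJ)/6-31G(d)//B3LYP-D3(BJ)/def2-SVP moves the barrier, counted from the separated molecules, by 0.3 kcal/mol, which counts as about the same, both in electronic energy in the gas phase. For the change of functional on that basis set, set against B3LYP-D3(BJ)/def2-SVP, M06-2X/6-31G(d)//B3LYP-D3(BJ)/def2-SVP raises the barrier, counted from the separated molecules, by 5.3 kcal/mol, both in electronic energy in the gas phase. Of the remaining pair, the calculation has this for the one named there in the barriers ahead of its partner: set against B3LYP-D3(BJ)/def2-SVP, ωB97X-D/def2-TZVP//B3LYP-D3(BJ)/def2-SVP raises the barrier, counted from the separated molecules, by 7.5 kcal/mol, both in electronic energy in the gas phase. For its partner, set against B3LYP-D3(BJ)/def2-SVP, ωB97M-V/def2-TZVP//B3LYP-D3(BJ)/def2-SVP raises the barrier, counted from the separated molecules, by 5.8 kcal/mol, both in electronic energy in the gas phase.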